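I list the bonds in `CO[C:6]1=[CH:2][C:5](=O)[C@@H:1]1C(F)(F)F>>CO/[C:6]([CH:2]=[C:5]=O)=[CH:1]/C(F)(F)F`. C5-C1 breaks. C5-C2 rises to a double bond, C6-C1 rises to a double bond, and C2-C6 drops to a single bond. That makes one bond broken and three changes of order.

The reactant as drawn holds a four-membered ring. C5 bears the carbonyl oxygen, C6 the methoxy group, and C1 the trifluoromethyl group and one hydrogen. With C5-C1 gone the ring is open, and the chain runs from C1 through C6 and C2 to C5 and its oxygen. The step drawn here, read from left to right, is an electrocyclic ring opening of a cyclobutenone to a vinylketene.

So I have one saddle point between two minima. How high is it? And what do I mean by the barrier, when one saddle point can be quoted in several kinds of energy and at several levels? Which number moves when I change the kind of energy, and which when I change the method?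

I need a reference before any energy. Barriers are counted from the reactant at its lowest located minimum; unless something else is named they are given in electronic energy, in the gas phase, at ωB97M-V/def2-TZVP//B3LYP-D3(BJ)/def2-SVP. On that footing the calculation finds a 26.2 kcal/mol barrier in electronic energy above the reactant at its lowest located minimum at ωB97M-V/def2-TZVP//B3LYP-D3(BJ)/def2-SVP in the gas phase.

Now I walk through the kinds of energy, one at a time, starting from that bare value. Zero-point energy comes in next, and the step shows a 24.5 kcal/mol barrier in electronic energy with zero-point energy above the reactant at its lowest located minimum at ωB97M-V/def2-TZVP//B3LYP-D3(BJ)/def2-SVP in the gas phase. Enthalpy is next, and I write down a 24.5 kcal/mol barrier in enthalpy above the reactant at its lowest located minimum at ωB97M-V/def2-TZVP//B3LYP-D3(BJ)/def2-SVP in the gas phase. The enthalpy of activation is the heat content of the saddle point minus that of the reactant, each made of electronic energy, zero-point energy and thermal terms at constant pressure.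

I note a 24.5 kcal/mol barrier in free energy (harmonic, 1 atm) above the reactant at its lowest located minimum at ωB97M-V/def2-TZVP//B3LYP-D3(BJ)/def2-SVP in the gas phase. The standard state changes next, and I note a 24.5 kcal/mol barrier in free energy (harmonic, 1 M) above the reactant at its lowest located minimum at ωB97M-V/def2-TZVP//B3LYP-D3(BJ)/def2-SVP in the gas phase. The low modes get their own treatment, and I record a 24.5 kcal/mol barrier in free energy (low modes after Grimme, 1 atm) above the reactant at its lowest located minimum at ωB97M-V/def2-TZVP//B3LYP-D3(BJ)/def2-SVP in the gas phase. Its partner in the other standard state is a 24.5 kcal/mol barrier in free energy (low modes after Grimme, 1 M) above the reactant at its lowest located minimum at ωB97M-V/def2-TZVP//B3LYP-D3(BJ)/def2-SVP in the gas phase. I can also make this move at the level of the geometry itself: going from electronic energy to free energy (harmonic, 1 atm) at B3LYP-D3(BJ)/def2-SVP in the gas phase lowers the barrier, counted from the reactant at its lowest located minimum, by 1.7 kcal/mol.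

Now I hold the structures still and change the method. Keeping the structures of the saddle point and of the minima on both sides as B3LYP-D3(BJ)/def2-SVP gave them, the barrier in electronic energy above the reactant at its lowest located minimum in the gas phase is 23.8 kcal/mol at B3LYP-D3(BJ)/def2-SVP, 26.0 kcal/mol at M06-2X/def2-TZVP, 29.6 kcal/mol at ωB97X-D/def2-SVP, 27.7 kcal/mol at ωB97X-D/def2-TZVP and 26.2 kcal/mol at ωB97M-V/def2-TZVP. Each method has its shift against the level of the geometry, and I take them in turn. I begin with one: in electronic energy in the gas phase, the change from B3LYP-D3(BJ)/def2-SVP to M06-2X/def2-TZVP//B3LYP-D3(BJ)/def2-SVP raises the barrier, counted from the reactant at its lowest located minimum, by 2.2 kcal/mol. The second comparison is this: in electronic energy in the gas phase, the change from B3LYP-D3(BJ)/def2-SVP to ωB97X-D/def2-SVP//B3LYP-D3(BJ)/def2-SVP raises the barrier, counted from the reactant at its lowest located minimum, by 5.8 kcal/mol. The third comparison is this: in electronic energy in the gas phase, the change from B3LYP-D3(BJ)/def2-SVP to ωB97X-D/def2-TZVP//B3LYP-D3(BJ)/def2-SVP raises the barrier, counted from the reactant at its lowest located minimum, by 3.9 kcal/mol.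

That leaves where the step leads. The ring is open, and the ketene end stands at C5. The opening carries a 6.4 kcal/mol reaction energy in electronic energy between the minima at the two ends of the path at B3LYP-D3(BJ)/def2-SVP in the gas phase. It also carries an 8.2 kcal/mol reaction energy in electronic energy between the minima at the two ends of the path at ωB97M-V/def2-TZVP//B3LYP-D3(BJ)/def2-SVP in the gas phase.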